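Read `C[C@H:2]1[C:7](c2cccc(C#N)c2)=[CH:3][CH2:8][S:5]1(=O)=O>>C/[CH:2]=[C:7](/c1cccc(C#N)c1)[CH:3]=[CH2:8].O=[S:5]=O` by its bonds: C2-S5 and C8-S5 break, C2-C7 rises to a double bond, C3-C8 rises to a double bond, and C7-C3 drops to a single bond. Every carbon-carbon change lies along one chain of four carbons, C2, C7, C3 and C8, and those carbons are already connected in the reactant.

Start with the ring. It has five atoms, S5, C2, C7, C3 and C8, with S5 bonded to both C2 and C8. S5 carries two oxygens, each doubly bonded, and those stay with it. C2 carries a methyl group and one hydrogen and is drawn as a stereocentre. C7 carries the aryl ring, with a cyano group in the meta position, and shares the one ring double bond with C3, which holds one hydrogen. C8 is a methylene group attached to sulfur.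

Now do the bookkeeping carbon by carbon. C2 gives up S5 and takes a second bond to C7. C8 gives up S5 and takes a second bond to C3. C7 and C3 give up the second bond they share, and each carbon still has four bonds. S5 leaves with its two oxygens as `O=S=O`, sulfur dioxide, and the four carbons remain as the diene `[CH2:8]=[CH:3]/[C:7](=[CH:2]\C)c1cccc(C#N)c1`. The aryl ring, the cyano group and the methyl group appear unchanged on both sides. One molecule goes in and two come out. The stereocentre at C2 is gone in the product, where the double bond between C2 and C7 is drawn with a defined geometry, and C8 ends as a terminal methylene group.

All of this belongs to a single step, with one saddle point between the ring and the two products. What I want from the calculation is the height of that saddle point.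

Each number in a solvent rests on single points at the gas-phase geometries, in electronic energy at B3LYP-D3(BJ)/def2-SVP, and is set against the gas phase; the barrier is counted from the minimum at the reactant end of the path; up to 0.5 kcal/mol counts as about the same. The calculation finds a barrier of 23.1 kcal/mol in the gas phase for this step. Acetonitrile raises the barrier by 2.2 kcal/mol in the conductor-like model and raises it by 2.2 kcal/mol in SMD. Toluene raises the barrier by 1.2 kcal/mol in the conductor-like model and raises it by 1.1 kcal/mol in SMD. Of the two solvents in the conductor-like model, acetonitrile gives the higher barrier, by 1.0 kcal/mol. The charges are IAO charges. The labelled atoms are the ring carbons C2, C7, C3 and C8 and the sulfur S5: C2-S5 and C8-S5 break, C2-C7 and C3-C8 rise to double bonds, and C7-C3 drops to a single bond. At the transition state the labelled atoms bear 0.62 e less charge, signs aside, than at the reactant end of the path. Of every 100 steps computed alike whose labelled atoms bear over 0.10 e less charge, signs aside, at the transition state, acetonitrile in the conductor-like model lowers the barrier in 31, leaves it about the same in 36 and raises it in 33: this step is one of the 33 with the higher barrier; in SMD acetonitrile raises this step's barrier. With the geometries unchanged, a better level, ωB97M-V/def2-TZVP, gives this step a gas-phase barrier of 36.9 kcal/mol.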